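In `C[N+:10](=[CH2:1])[CH-:7]/[CH:8]=[C:6](/c1ccc(Br)cc1)[CH3:2]>>C[N:10]([CH3:1])/[CH:7]=[CH:8]\[C:6](c1ccc(Br)cc1)=[CH2:2]` the bond H2-C1 forms. The bond H2-C2 breaks. H2 starts on C2, the methyl carbon attached to C6, and ends on C1, the methylene carbon attached to N10; these two carbons are linked through C6, C8, C7 and N10. The drawn structures also ask for a reorganisation of the chain between them: C2-C6 and C8-C7 rise to double bonds, while C6-C8 and N10-C1 drop to single bonds. In the reactant N10 bears a formal positive charge and C7 a formal negative charge; the product is drawn with neither charge. The bromophenyl group stays on C6, and the other methyl group stays on N10. As drawn, from left to right, this step is a [1,6] shift of hydrogen from a methyl group, cis to the dipole on the far carbon of the vinyl group, to the methylene end of a vinyl azomethine ylide, giving an N-methyl-1-aminodiene.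

How high does the saddle point between these two structures stand? Does one number answer that, or does the answer change with the kind of energy quoted? And where does the step lead? Throughout, unless the sentence names something else, read every energy as electronic energy at ωB97M-V/def2-TZVP on geometries from B3LYP-D3(BJ)/def2-SVP in the gas phase and every barrier as measured from the reactant at its lowest located minimum. The calculation assigns the step a 7.6 kcal/mol barrier at ωB97M-V/def2-TZVP//B3LYP-D3(BJ)/def2-SVP in the gas phase, in electronic energy, above the reactant at its lowest located minimum. Zero-point energy is the next term to include, and with it the step has a 5.8 kcal/mol barrier at ωB97M-V/def2-TZVP//B3LYP-D3(BJ)/def2-SVP in the gas phase, in electronic energy with zero-point energy, above the reactant at its lowest located minimum. Enthalpy is the next kind of energy, and here the step has a 4.8 kcal/mol barrier at ωB97M-V/def2-TZVP//B3LYP-D3(BJ)/def2-SVP in the gas phase, in enthalpy, above the reactant at its lowest located minimum. Free energy with every vibration treated as harmonic brings a 7.6 kcal/mol barrier at ωB97M-V/def2-TZVP//B3LYP-D3(BJ)/def2-SVP in the gas phase, in free energy (harmonic, 1 atm), above the reactant at its lowest located minimum.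

The treatment of low modes after Grimme gives each vibration an entropy between that of a harmonic oscillator and that of a free rotor, closer to the rotor the softer the vibration, and it leaves zero-point energy and enthalpy harmonic. With that treatment the step has a 7.0 kcal/mol barrier at ωB97M-V/def2-TZVP//B3LYP-D3(BJ)/def2-SVP in the gas phase, in free energy (low modes after Grimme, 1 atm), above the reactant at its lowest located minimum. The standard state is the remaining choice to vary. With it changed, the harmonic treatment brings a 7.6 kcal/mol barrier at ωB97M-V/def2-TZVP//B3LYP-D3(BJ)/def2-SVP in the gas phase, in free energy (harmonic, 1 M), above the reactant at its lowest located minimum. The treatment after Grimme then brings a 7.0 kcal/mol barrier at ωB97M-V/def2-TZVP//B3LYP-D3(BJ)/def2-SVP in the gas phase, in free energy (low modes after Grimme, 1 M), above the reactant at its lowest located minimum.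

The path ends at `[CH2:2]=[C:6](/[CH:8]=[CH:7]\[N:10](C)[CH3:1])c1ccc(Br)cc1`, with C1 now a methyl carbon on N10. The step has a -20.3 kcal/mol reaction energy at B3LYP-D3(BJ)/def2-SVP in the gas phase, in electronic energy, between the minima at the two ends of the path. The step also has a -25.7 kcal/mol reaction energy at ωB97M-V/def2-TZVP//B3LYP-D3(BJ)/def2-SVP in the gas phase, in electronic energy, between the minima at the two ends of the path.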